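`[CH:3]#[N+:6][CH2-:1].COC(OC)[C:9]#[CH:4]>>COC(OC)[C:9]1=[CH:4][CH:3]=[N:6][CH2:1]1`

`[CH:3]#[N+:6][CH2-:1].Brc1ccc([C:9]#[CH:4])cc1>>Brc1ccc([C:9]2=[CH:4][CH:3]=[N:6][CH2:1]2)cc1`

One class holds both reactions shown: taken from left to right as drawn, either one is a 1,3-dipolar cycloaddition of a nitrile ylide to an alkyne.

The single change between the two structures is the group on C9: the dimethoxymethyl member has a dimethoxymethyl group there, the 4-bromophenyl member a 4-bromophenyl group. On the left-hand side of each reaction stand two molecules: the nitrile ylide, identical in the two members, and a terminal alkyne. The ylide is a chain of three atoms, with C3 joined by a triple bond to N6 and N6 joined to the methylene carbon C1; it has a formal plus charge on N6 and a formal minus charge on C1. The alkyne has its triple bond between C9 and C4. On the right-hand side stands one molecule, with a five-membered ring of C1, N6, C3, C4 and C9 and no formal charges. Two bonds are new there: C3-C4 and C1-C9. No bond is gone outright: C4-C9 is double on the right, and the carbon-nitrogen triple bond of the ylide is double too. The changed group stands directly on C9, an atom whose bonds change, on both sides. In the dimethoxymethyl member its central carbon is bonded to C9, and the two methoxy groups stand on that carbon. In the 4-bromophenyl member a benzene ring carbon is bonded to C9, and the bromine stands on the ring carbon opposite.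

Reaction energies are ranked with their signs, the more negative being the lower, and not ranked at 1.0 kcal/mol or less apart; neither the kind of energy nor the level changes: each number is an electronic reaction energy at B3LYP-D3(BJ)/def2-SVP; the four numbers rest on the structures optimised in the gas phase; either member's reaction energy is a difference between the separate, relaxed molecules of the two sides: right-hand side less left-hand side.

The dimethoxymethyl member has a reaction energy of -96.6 kcal/mol in the gas phase, the 4-bromophenyl member one of -93.6 kcal/mol; the dimethoxymethyl member's reaction energy is the lower of the two, by 3.0 kcal/mol.

In a conductor-like polarizable continuum model of acetonitrile the dimethoxymethyl member shows a reaction energy of -94.8 kcal/mol, the 4-bromophenyl member one of -93.2 kcal/mol, so that the dimethoxymethyl member lies 1.6 kcal/mol lower.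

Run the 4-bromophenyl member's reaction forwards and the dimethoxymethyl member's backwards, on paper: the energy of that exchange is the 4-bromophenyl member's reaction energy less the dimethoxymethyl member's.

From the gas phase to the conductor-like model of acetonitrile, +1.8 kcal/mol is the shift of the dimethoxymethyl member's reaction energy and +0.4 kcal/mol that of the 4-bromophenyl member's; the difference was +3.0 kcal/mol and becomes +1.6 kcal/mol: a change of 1.4 kcal/mol.

For this class the count runs over 175 pairs, which draw on 187 reactions: a pair's difference changes by a median of 0.3 kcal/mol, against 1.0 kcal/mol for a reaction energy alone, both as sizes; in eight pairs out of ten the change is 0.6 kcal/mol or less; a lower member can be named in the gas phase in 99 pairs: in the conductor-like model of acetonitrile the same member is lower in 87, the other in none, and the call is too close in 12; this pair was itself counted.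

Looking ahead to the next pair of this class, estimate the difference in the conductor-like model of acetonitrile by the one in the gas phase; eight times out of ten the two lie within 0.6 kcal/mol; the ranking is kept in 87 of 99 ranked pairs; single reaction energies are shifted at least twice as much, 1.0 kcal/mol against 0.3 kcal/mol in the median; the accuracy of the continuum model is not what these counts test.

The rule, applied to this pair, misses by 1.4 kcal/mol, outside the 0.6 kcal/mol allowed; the dimethoxymethyl member stays the lower member, in the gas phase and in the conductor-like model of acetonitrile.

How often such an estimate holds was counted on some computed cases of the class; for further cases it may hold less often.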